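`C/[C:2]([CH3:3])=[CH:5]/[CH:8]=[N:7]/c1ccncc1`

H3-N7 to make, H3-C3 to break: these two bonds stand in the reaction `C/[C:2]([CH3:3])=[CH:5]/[CH:8]=[N:7]/c1ccncc1>>C[C:2](=[CH2:3])/[CH:5]=[CH:8]\[NH:7]c1ccncc1`.

As drawn, from left to right, this step is a [1,5] sigmatropic shift of hydrogen from a methyl group, cis to the imine carbon and facing the lone pair of nitrogen, to the nitrogen of a 1-azadiene, giving a dienamine.

What is the molecule on the left? The reactant `CC(C)=C/C=N/c1ccncc1` is the azadiene, an open chain of C3, C2, C5, C8 and N7 with H3 on its carbon end, C3.

What is the molecule on the right? The product `[CH2:3]=[C:2](C)/[CH:5]=[CH:8]\[NH:7]c1ccncc1` is the dienamine, an isomer of the reactant, in which the former H3 stands on N7 as an N-H bond and C3 is a methylene end.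

What becomes of the bonds along the chain? C3-C2 rises to a double bond. C2-C5 drops to a single bond. C5-C8 rises to a double bond, drawn with C2 and N7 cis across it. C8-N7 drops to a single bond.

What else sits at the reacting atoms? N7 carries a pyridine ring, bound through the ring carbon para to the ring nitrogen. C2 carries the second methyl group. C5 and C8 each carry one hydrogen.

Do formal charges enter on either side? Neither structure, as drawn, has one.

Each reaction energy is the difference between the reactant and the product, each at its lowest located minimum: what the product side has, less what the reactant side has; the class is one in which one molecule becomes another; the geometries, the harmonic frequencies and the energies all come from one level, B3LYP-D3(BJ)/def2-SVP in the gas phase. This step's reaction energy is 0.3 kcal/mol in electronic energy and 1.2 kcal/mol with zero-point energy: a correction of +0.9 kcal/mol. Zero-point energy is what vibrations hold even at absolute zero; as many molecules leave as entered, and what changes is how stiff the vibrations are. For the 14,077 computed steps of whatever class in which one molecule becomes another, the largest with 26 non-hydrogen atoms, the corrections have their median at 0.0 kcal/mol; -0.9 kcal/mol to +1.8 kcal/mol holds four in five; where no class is known, nothing is added to the electronic reaction energy; keep a margin of 1.8 kcal/mol. Narrowed to this class (71 counted steps) the median correction is +0.9 kcal/mol and four in five fall between +0.8 kcal/mol and +1.2 kcal/mol; the step told here stands inside that range. To estimate the reaction energy with zero-point energy of a further step of this class, add 0.9 kcal/mol to its electronic reaction energy and allow 0.3 kcal/mol, that range's farthest reach from its median; the margins told here describe the correction's spread, not the reaction energy's accuracy. On this step the coarser rule adds nothing: 0.3 kcal/mol against 1.2 kcal/mol computed, 0.9 kcal/mol apart, inside the coarser rule's margin of 1.8 kcal/mol. The class's rule on this step: 0.3 kcal/mol plus 0.9 kcal/mol gives 1.2 kcal/mol, which is the computed value to the tenth; on this step the class's rule is the closer of the two.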